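Both reactants, `C[C@H:4]1[O:3][C:1](=O)[CH2:8][CH:5]=[C:9]1C(=O)C(F)(F)F` and `CC(=O)N(C)[C:9]1=[CH:5][CH2:8][C:1](=O)[O:3][C@@H:4]1C`, are six-membered lactones with one double bond in the ring, and they differ in a single group. In the ring, O3 joins the carbonyl carbon C1 to C4, which bears a methyl group. C8 is a methylene carbon between C1 and C5, and C5 shares the ring double bond with C9. The trifluoroacetyl member carries a trifluoroacetyl group on C9, and the acetyl(methyl)amino member carries an acetyl(methyl)amino group on that same atom. On the way to the diene and carbon dioxide, C8-C1 breaks, C4-O3 breaks, O3-C1 rises to a double bond, C8-C5 rises to a double bond, C9-C4 rises to a double bond, and C5-C9 drops to a single bond. The varied group stands on neither breaking bond: its atom C9 is next to C4, and C5 lies between C9 and C8.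

The forecaster pictured positive charge on C4 and negative charge on C8 at the transition state. The forecaster reasoned that the trifluoroacetyl group would carry the charge from C8 onto its ketone oxygen. The forecaster judged that the acetyl(methyl)amino group would give only weak help from C9, since its own acyl group would blunt the nitrogen. The forecaster expected the trifluoroacetyl member to have the lower barrier, and it guessed a size for the gap.

Unless something else is named, an energy here is an electronic energy at ωB97M-V/def2-TZVP on geometries from B3LYP-D3(BJ)/def2-SVP in the gas phase, and a barrier is counted from the reactant at its lowest located minimum. The blind forecast that the trifluoroacetyl member would have the lower barrier does not hold: the barrier in electronic energy above the reactant at its lowest located minimum at ωB97M-V/def2-TZVP//B3LYP-D3(BJ)/def2-SVP in the gas phase for the acetyl(methyl)amino member, 41.0 kcal/mol, is lower than that for the trifluoroacetyl member, 43.7 kcal/mol. As for the size of the gap, the blind forecast of 4.0 kcal/mol for the gap by which the trifluoroacetyl member would lie below the other, both barriers taken in electronic energy above the reactant at its lowest located minimum at ωB97M-V/def2-TZVP//B3LYP-D3(BJ)/def2-SVP in the gas phase, came out 6.7 kcal/mol too large. In the calculation, the barrier in electronic energy above the reactant at its lowest located minimum at ωB97M-V/def2-TZVP//B3LYP-D3(BJ)/def2-SVP in the gas phase of the acetyl(methyl)amino member lies 2.7 kcal/mol below that of the trifluoroacetyl member. The barrier in electronic energy above the reactant at its lowest located minimum at B3LYP-D3(BJ)/def2-SVP in the gas phase for the acetyl(methyl)amino member, 35.2 kcal/mol, is lower than that for the trifluoroacetyl member, 38.1 kcal/mol.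

Attention now moves to the two transition states. Bond orders are Wiberg bond orders in the IAO basis, at B3LYP-D3(BJ)/def2-SVP. The next bond to ask about is C8-C1, the breaking bond that ends at C8, beyond C5 as seen from the varied group. The share of its change in bond order that C8-C1 has made at the transition state of the acetyl(methyl)amino member, 35%, is smaller than that at the transition state of the trifluoroacetyl member, 47%. Within each member, the two breaking bonds can be set against each other: at the transition state of the trifluoroacetyl member, C4-O3 is further along than C8-C1, and at the transition state of the acetyl(methyl)amino member, C4-O3 is further along than C8-C1. Across the pair, the two members are about the same in the mean share of their change in bond order that the two breaking bonds have made and the share of its change in bond order that C4-O3 has made, all at the transition state. How evenly all the bonds change is the next question. The synchronicity at the transition state of the trifluoroacetyl member, 0.81, is larger than that at the transition state of the acetyl(methyl)amino member, 0.67. On the place of the saddle point along the path, the transition state is central in both members. The end of the step comes next, with carbon dioxide and the diene apart: the reaction energy in electronic energy between the separate, relaxed molecules of the two sides at ωB97M-V/def2-TZVP//B3LYP-D3(BJ)/def2-SVP in the gas phase for the acetyl(methyl)amino member, -0.4 kcal/mol, is lower than that for the trifluoroacetyl member, 8.0 kcal/mol.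

Does the progress of C8-C1 at the transition state go along with the barrier in this pair?

In this pair the lower barrier in electronic energy above the reactant at its lowest located minimum at ωB97M-V/def2-TZVP//B3LYP-D3(BJ)/def2-SVP in the gas phase goes with the smaller share of its change in bond order that C8-C1 has made at the transition state.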